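Let us begin with what the forecaster could see: the two structures, the bonds that change, the level and the medium. No number of the calculation reached it, so it had no energy, no length and no bond order to lean on. Here is what stands on the board: `C[C@H:4]([C:9](CC#N)=[O:5])[Si:3](C)(C)C>>C/[CH:4]=[C:9](\CC#N)[O:5][Si:3](C)(C)C`.

As drawn, from left to right, this step is a 1,3-shift of a silyl group from carbon to oxygen.

Let us read the drawing slowly. On the left, Si3 stands on C4 and carries three methyl groups. C4 also bears a methyl group, and C9 holds O5 as a carbonyl along with a cyanomethyl group. On the right, Si3 stands on O5, and C4 and C9 share a double bond. So Si3-O5 forms and Si3-C4 breaks. C4-C9 rises to a double bond, and C9-O5 drops to a single bond.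

Now we follow the reasoning made from that drawing alone. The forecaster pictured a cyclic arrangement in which silicon would be partly bonded to both C4 and O5. It reasoned that silicon would tolerate expanded coordination far better than carbon. The forecaster thought that a tight cycle of this kind would cost energy, and that a closed-shell shift would carry an electronic reluctance. It guessed a figure for the barrier from that cost. For the saddle point the forecaster expected an almost symmetric bridging silicon, with Si3-C4 stretched beyond a normal length and Si3-O5 partly made. It guessed one length for each of these bonds. The forecaster reasoned that a stronger silicon-oxygen bond would pay for the lost silicon-carbon bond. It concluded that this gain would balance the tight geometry and that the transition state should be central.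

Now we turn to the calculation, and we take the geometry at the top of the path. In the calculation the saddle point carries a single imaginary frequency of 389i cm-1, and the path runs in one stage.

Let us take the departing bond. Silicon starts out on carbon, with Si3-C4 at 1.95 Å at the reactant end of the path. The optimised saddle point then has Si3-C4 at 2.32 Å at the transition state. The forecast of 2.35 Å for Si3-C4 is 0.03 Å longer than the calculated value and counts as a hit.

We go to the other side of the silicon and work back from the finished bond, with Si3-O5 at 1.71 Å at the product end of the path. The same saddle point has Si3-O5 at 2.04 Å at the transition state. The forecast of 2.05 Å for Si3-O5 is 0.01 Å longer than the calculated value and counts as a hit.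

We want the energies now, and a convention comes with them. Barriers are counted from the reactant at its lowest located minimum; unless something else is named they are given in electronic energy, in the gas phase, at PBE0-D3(BJ)/def2-SVP//B3LYP-D3(BJ)/def2-SVP. For the whole step the calculation places a reaction energy of -7.5 kcal/mol in electronic energy between the separate, relaxed molecules of the two sides at PBE0-D3(BJ)/def2-SVP//B3LYP-D3(BJ)/def2-SVP in the gas phase. The height to clear is a barrier in electronic energy above the reactant at its lowest located minimum at PBE0-D3(BJ)/def2-SVP//B3LYP-D3(BJ)/def2-SVP in the gas phase that comes to 33.8 kcal/mol. The blind forecast of 33.0 kcal/mol for the barrier in electronic energy above the reactant at its lowest located minimum at PBE0-D3(BJ)/def2-SVP//B3LYP-D3(BJ)/def2-SVP in the gas phase lies 0.8 kcal/mol under the calculated value and counts as a hit.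

What does the bonding look like at the top? By bond order is meant the Wiberg bond order in the IAO basis, by charge the IAO charge, at B3LYP-D3(BJ)/def2-SVP. For the silicon bonds we write down Si3-O5 with a bond order of 0.36 at the transition state and Si3-C4 with a bond order of 0.32. For the carbon skeleton and its oxygen we write C4-C9 with a bond order of 1.40 and C9-O5 with a bond order of 1.37.

Charges come next, with three atoms to follow, each at both points. We set a charge of 1.11 e on Si3 at the reactant end of the path beside a charge of 1.21 e on Si3 at the transition state. Then we set a charge of -0.41 e on C4 at the reactant end of the path beside a charge of -0.34 e on C4 at the transition state. The third pair is a charge of -0.41 e on O5 at the reactant end of the path beside a charge of -0.52 e on O5 at the transition state.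

Let us look at the motion over the saddle point. Of the stretching of the two forming and breaking bonds in the imaginary mode, Si3-O5 makes up 47%; of the stretching of the two forming and breaking bonds in the imaginary mode, Si3-C4 makes up 53%.

How far have the bonds come? Si3-O5 has made 47% of its change in bond order at the transition state, and Si3-C4 has made 59% of its change in bond order. The two forming and breaking bonds have made 53% of their change in bond order on average, and alongside this stands a synchronicity of 0.89 at the transition state. The blind forecast that the transition state would be central holds: this is a central transition state.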